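`C=[C:4](C)[C:6](=O)[NH:9]CN`

Which bonds change when the amide below splits into an isocyanate and propene, and how far is the barrier of that step corrected? In the reactant, N9 bears H9 and an aminomethyl group, C6 beside it is the carbonyl carbon, and C4 on the other side of C6 bears a methyl group and a double bond to a methylene end: `C=[C:4](C)[C:6](=O)[NH:9]CN>>NC[N:9]=[C:6]=O.C=[CH:4]C`. The class of this step gathers steps that start from one molecule, drawn from two public data sets and recomputed at one level, in each of which, as here, a carbon-hydrogen bond forms, a carbon-carbon bond breaks, a hydrogen-nitrogen bond breaks and a carbon-nitrogen single bond becomes a double bond. In the steps of one class the same bonds change and the same ones share an atom; the members have at most 9 non-hydrogen atoms. The reactant is a secondary amide with an alkene carbon attached to its carbonyl carbon. H9 passes from nitrogen to carbon: N9-H9 breaks and C4-H9 forms. C6-C4 breaks as well, and this cuts the molecule into two. At the saddle point the reacting atoms C4, C6, N9 and H9 form a ring of four atoms. N9-C6 rises to a double bond, and in the isocyanate C6 bears two double bonds, one to N9 and one to oxygen. In propene C4 bears the former H9 where C6 was attached. The two barriers told here count from the minimum at the reactant end of the path; in this class one molecule passes through the saddle point; all at B3LYP-D3(BJ)/def2-SVP in the gas phase, the geometries and harmonic frequencies too. To the electronic barrier is added the change in zero-point energy, the energy that a molecule's vibrations keep even at absolute zero. -5.1 kcal/mol: that is the correction of this step, whose barrier is 78.4 kcal/mol in electronic energy and 73.3 kcal/mol with zero-point energy. 163 steps counted for the class: a median correction of -5.1 kcal/mol, four in five between -6.6 kcal/mol and -3.5 kcal/mol; this step's correction lies inside that range. On a further step of the class take 5.1 kcal/mol off the electronic barrier and keep a margin of 1.6 kcal/mol: that held in at least four of five counted steps. Applied here the rule yields 73.3 kcal/mol, the calculation 73.3 kcal/mol; that leaves 0.0 kcal/mol, which is inside the margin.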